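We start with what stays the same on both sides of the step: every bond on the board stays put, every atom keeps its neighbours, and the last drawing repeats the first. OrbMol v2 (a neural network potential) yielded both energies and geometries. Here is compound P, `c12c([c:11]([c:6]([s:3]1)-[c:5]1[c:2]([NH2:9])cc(c[cH:7]1)OC)[CH2:10][NH2:1])cccc2`, where a benzothiophene joins through C6-C5 to a benzene ring carrying a methoxy group, and an aminomethyl arm hangs from C11. Beside it stands compound Q, `[cH:12]1ccc[c:15]([NH2:18])[c:20]1-[c:13]1[n:16]([CH2:17]C(Nc2cc3cccnc3cc2)=O)c2ccccc2[n:19]1`, where a benzimidazole joins through C20-C13 to a benzene ring, and an amide chain runs from N16 out to a quinoline. Each shows a rotation about the bond between two aromatic rings, through the plane. Look first at what the two axes share: on one side sits a benzene ring, on the other the heteroatom ring of a fused pair, and each of these rings offers the axis one substituted neighbour and one plain neighbour. Now look at what differs: the fused partner of compound P holds a sulfur, S3, where that of compound Q holds a pair of nitrogens, N16 and N19.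

We take compound P first and walk around its axis atom by atom. Of the four atoms beside the axis of compound P, C11 bears a methylene carbon, S3 is bare, C2 bears an amino group and C7 bears a hydrogen. At the saddle point C11 of compound P faces C7 and S3 faces C2. The twist about C6-C5 of compound P reads 10° at the saddle point, against about 55° at the start and about 80° at the end, and the dihedral angle C11-C6-C5-C2 of compound P measures 170° at the saddle. Where C11 of compound P passes C7, H10···H7 closes to 1.83 Å at the saddle, and on the edge where S3 of compound P faces C2, the closest contact at the saddle point is S3···H9 at 2.35 Å. At the start C6-C5 of compound P is 1.48 Å, at the transition state 1.49 Å, at the end 1.48 Å, and the angle S3-C6-C5 of compound P goes from 121° at the start to 119° in the transition state and to 119° at the end. A turn about C11-C10 of compound P comes with the motion, and the torsion angle C6-C11-C10-N1 of compound P is -61° in the transition state. Now we turn from the geometry to the energies. Barriers start from the starting form, in gas-phase electronic energy. We write a barrier of 12.0 kcal/mol for compound P at the top of the board, next to a return barrier of compound P of 10.6 kcal/mol. One starting conformer of each molecule was followed. The second minimum of compound P sits 1.4 kcal/mol above the first. The potential imitates ωB97M-V with def2-TZVPD.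

Now we cross the board and walk the second axis in the same order, ring by ring. Next to the axis of compound Q, C15 bears an amino group, C12 bears a hydrogen, N16 bears a methylene carbon and N19 is bare. Going through the plane brings C15 of compound Q past N19 and C12 past N16. At the saddle point the angle between the two ring planes of compound Q comes to 2°; it is about 40° at the start and about 50° at the end. Where C15 of compound Q passes N19, the nearest approach is H18···N19 at 1.89 Å. The group joined through N18-C15 of compound Q turns as well, and the group joined through N16-C17 of compound Q turns as well. We write a 4.2 kcal/mol barrier for compound Q on the board. The end of compound Q lies at 0.3 kcal/mol against the start, which counts as level. Each molecule has a single computed saddle point here, and others may exist. We now set the two energy columns side by side. Compound P has the higher barrier, 7.8 kcal/mol above that of compound Q. We keep the whole drawings in view as we read that line, quinoline and methoxy group included. The molecules differ in more than the groups beside the axis.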